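`O=C[C@]1(Br)C[C@H:8]2[CH:4]=[CH:7][C@@H:6]1[C:2](=O)[O:9]2`

We have two bonds to break on this board, C6-C2 and C8-O9, and no bond to make between atoms that start out apart: `O=C[C@]1(Br)C[C@H:8]2[CH:4]=[CH:7][C@@H:6]1[C:2](=O)[O:9]2>>O=[C:2]=[O:9].O=C[C@]1(Br)C[CH:8]=[CH:4][CH:7]=[CH:6]1`. Let us read the left side slowly. C6 and C8 are the two bridgeheads, and three bridges of two atoms each run between them. One bridge is the alkene, C4 and C7. One is the ester bridge, C2 and O9. The third is a pair of carbons, a methylene and the carbon that bears the bromine and the aldehyde group.

As drawn, from left to right, this step is a retro-Diels-Alder loss of carbon dioxide from the bicyclic adduct of a 2-pyrone and an alkene.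

Once C6-C2 and C8-O9 are gone, C2 and O9 leave with the carbonyl oxygen as carbon dioxide. O9-C2 rises to a double bond. In the ring that stays behind, C7-C4 drops to a single bond, while C6-C7 and C4-C8 each rise to a double bond. That leaves a six-membered carbon ring with two double bonds, and the bromine and the aldehyde group remain on their carbon.

We have two questions to put to the calculation. How high is the saddle point of this step, and what number does each level of theory put on it? How much energy lies between the two sides?

The saddle point and the minima on both sides are optimised at B3LYP-D3(BJ)/def2-SVP, and each other level is a single point on those geometries. Before any energy, the terms: what follows is electronic energy at B3LYP-D3(BJ)/def2-SVP in the gas phase, with each barrier counted from the reactant at its lowest located minimum, wherever nothing else is named.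

On the geometry's own level, the calculation gives a 30.0 kcal/mol barrier at B3LYP-D3(BJ)/def2-SVP in the gas phase, in electronic energy, above the reactant at its lowest located minimum. One single point returns a 37.1 kcal/mol barrier at ωB97M-V/def2-TZVP//B3LYP-D3(BJ)/def2-SVP in the gas phase, in electronic energy, above the reactant at its lowest located minimum. The other single point returns a 37.4 kcal/mol barrier at ωB97X-D/def2-SVP//B3LYP-D3(BJ)/def2-SVP in the gas phase, in electronic energy, above the reactant at its lowest located minimum.

Now the two sides of the step. The geometry's own level gives a reaction energy of -8.8 kcal/mol at B3LYP-D3(BJ)/def2-SVP in the gas phase, in electronic energy, between the separate, relaxed molecules of the two sides. From the next single point we have a reaction energy of -5.7 kcal/mol at ωB97M-V/def2-TZVP//B3LYP-D3(BJ)/def2-SVP in the gas phase, in electronic energy, between the separate, relaxed molecules of the two sides. The remaining one gives a reaction energy of -4.4 kcal/mol at ωB97X-D/def2-SVP//B3LYP-D3(BJ)/def2-SVP in the gas phase, in electronic energy, between the separate, relaxed molecules of the two sides.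

Now we set the saddle point at each single point beside its value on the geometry's own level. From B3LYP-D3(BJ)/def2-SVP to ωB97M-V/def2-TZVP//B3LYP-D3(BJ)/def2-SVP the barrier, counted from the reactant at its lowest located minimum, rises by 7.1 kcal/mol; both barriers are in electronic energy in the gas phase. For the remaining level, from B3LYP-D3(BJ)/def2-SVP to ωB97X-D/def2-SVP//B3LYP-D3(BJ)/def2-SVP the barrier, counted from the reactant at its lowest located minimum, rises by 7.4 kcal/mol; both barriers are in electronic energy in the gas phase.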